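Start with what you can read off the drawing: `C=CC(=O)[C@H]1C[C@H:5]2[CH:3]=[CH:1][C@@H:4]1[N:9]=[N:2]2>>C=CC(=O)[C@H]1C[CH:5]=[CH:3][CH:1]=[CH:4]1.[N:2]#[N:9]`. C4 bears N9, C5 bears N2, and N9 and N2 share a double bond. C3 and C1 share a second double bond, on the carbon path between C5 and C4. Which groups sit next to the reacting atoms? Next to C4 stands the ring carbon that bears the acryloyl group, and next to C5 stands a ring methylene. C4 and C5 themselves carry only hydrogen beyond their ring bonds.

As drawn, from left to right, this step is a retro-Diels-Alder loss of dinitrogen from the bridged adduct of an azine and an alkene or allene.

What must change? C5-N2 and N9-C4 break, C5-C3 and C4-C1 gain double-bond character, C1-C3 drops to a single bond, and N2-N9 ends as the triple bond of dinitrogen.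

What should you expect from the structures alone? The forecaster reasoned that six electrons would move in a ring, so the path should run in a single stage. The forecaster judged the step to be strongly downhill, with dinitrogen as an extremely stable fragment to lose. With so large a driving force, the transition state should lie early. The forecaster reasoned that an azo bridge of this kind should be fragile, and that the barrier should lie below those of comparable steps that expel a carbon fragment. The forecaster argued that the carbonyl on the carbon neighbouring C4 would help that side tolerate partial charge or radical character, which is probably mistaken, since that saturated carbon keeps the carbonyl out of conjugation with C4. N9-C4 was expected to lengthen a little ahead of C5-N2.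

Now for the calculation. The setting, unless another is named: electronic energy, B3LYP-D3(BJ)/def2-SVP, the gas phase, with a barrier measured from the minimum at the reactant end of the path. By bond order is meant the Wiberg bond order in the IAO basis.

Put your finger on C5-N2 and N9-C4. At 5% of the stretch of the path in which the bonds change, the electronic energy at B3LYP-D3(BJ)/def2-SVP in the gas phase is 2.2 kcal/mol above the minimum at the reactant end of the path, with C5-N2 at 1.60 Å (bond order 0.84), N9-C4 at 1.63 Å (0.83).

Where on the path does the transition state lie? 25% of the stretch of the path in which the bonds change lies before the transition state. The blind forecast that the transition state would be early holds: early or late is judged here by the bond orders: on average the two breaking bonds have come 36% of their way at the transition state (early under 40%, late over 60%), which makes it early; the place on the way, in per cent of the stretch, is a second measure.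

How high is the climb? The calculation gives a 10.0 kcal/mol barrier above the minimum at the reactant end of the path, in electronic energy at ωB97M-V/def2-TZVP//B3LYP-D3(BJ)/def2-SVP in the gas phase. For the path itself, the figure is a 6.4 kcal/mol barrier above the minimum at the reactant end of the path, in electronic energy at B3LYP-D3(BJ)/def2-SVP in the gas phase. The blind forecast of 22.0 kcal/mol for the barrier in electronic energy above the minimum at the reactant end of the path at B3LYP-D3(BJ)/def2-SVP in the gas phase turned out 15.6 kcal/mol too high.

Do C5-N2 and N9-C4 change one after the other? The blind forecast that N9-C4 would change before C5-N2 along the path does not hold: along the path N9-C4 and C5-N2 change together. N9-C4 reaches half of its change at 34% of the stretch of the path in which the bonds change; C5-N2 reaches half of its change at 35% of that stretch.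

And the shape of the path? The blind forecast that the path would run in one stage holds: the path has a single stage.

Turn again to C5-N2 and N9-C4. At 75% of the stretch of the path in which the bonds change, the electronic energy at B3LYP-D3(BJ)/def2-SVP in the gas phase is 16.1 kcal/mol below the minimum at the reactant end of the path, with C5-N2 at 2.31 Å (bond order 0.11), N9-C4 at 2.31 Å (0.11). The point at 75% of that stretch is not the path's end: its energy stands 20.3 kcal/mol above the minimum at the product end of the path. The calculation finds a reaction energy that comes to -36.4 kcal/mol between the minima at the two ends of the path, in electronic energy at B3LYP-D3(BJ)/def2-SVP in the gas phase.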